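Bonds to track in `Fc1cccc(/[CH:3]=[CH:6]/[CH2:4][SiH3:9])c1>>Fc1cccc([C@H:3]([CH:6]=[CH2:4])[SiH3:9])c1`: Si9-C3 forms and Si9-C4 breaks. As drawn, from left to right, this step is a 1,3-silyl shift of an allylsilane. The carbon chain changes too: C4-C6 rises to a double bond and C6-C3 drops to a single bond.

Reactant, atom by atom. Si9 carries three hydrogens and one carbon, C4. C4 is a methylene carbon, joined to Si9 and to C6. C6 carries one hydrogen and is double-bonded to C3. That double bond is drawn trans: the ring on C3 and the C4 on C6 stand on opposite sides of it. C3 carries one hydrogen and is bonded directly to a benzene ring. The ring holds one fluorine, meta to the ring carbon bearing C3, with one ring carbon between the two. The reactant has no stereocentre.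

The atoms that matter are the three chain carbons C3, C6 and C4, plus Si9. The three hydrogens on Si9 stay on Si9, and the benzene ring and its fluorine stay as drawn on both sides. No ring forms or opens in this step.

New in the product: C3 now bears hydrogen, the ring, C6 and Si9. Those are four different groups, so C3 is a stereocentre, drawn as a single enantiomer. C6 keeps its one hydrogen and is double-bonded to C4, which is now a methylene end with two hydrogens.

The geometries come from B3LYP-D3(BJ)/def2-SVP; the barriers, electronic energies in the gas phase, count from the reactant at its lowest located minimum. 45.1 kcal/mol at M06-2X/def2-TZVP, 47.0 kcal/mol at ωB97M-V/def2-TZVP: this step's barrier moves by +1.9 kcal/mol between the two. Among the 138 steps of its class computed alike the median move is +1.5 kcal/mol; between +1.1 kcal/mol and +2.0 kcal/mol lie eight of ten: this step lies inside that span. A next step of this class computed alike: its barrier at M06-2X/def2-TZVP plus the class's median, give or take 0.5 kcal/mol, is what to expect at ωB97M-V/def2-TZVP: it held in eight of ten or more of these steps. For this step too the sum came within the allowance: 46.6 kcal/mol, 0.4 kcal/mol from its barrier at ωB97M-V/def2-TZVP; with nothing added the two barriers lie 1.9 kcal/mol apart; this step is itself among the 138 steps counted.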